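`Br[c:2]1o[cH:8][cH:4][cH:6]1.FC[CH:3]=[O:1]`

Look first at what stays the same in both reactions. One partner is always the same bromofuran, `Br[c:2]1[cH:6][cH:4][cH:8]o1`, with bromine on C2, and both C2 and C8 are joined to the ring oxygen. The other partner is always an aldehyde, reacting through its carbonyl carbon C3 and its oxygen O1. Here is the fluoro reaction: `Br[c:2]1o[cH:8][cH:4][cH:6]1.FC[CH:3]=[O:1]>>FC[C@H:3]1[C@H:8]2O[C@:2](Br)([CH:6]=[CH:4]2)[O:1]1`. Here is the methoxycarbonyloxy reaction: `Br[c:2]1o[cH:8][cH:4][cH:6]1.COC(=O)OC[CH:3]=[O:1]>>COC(=O)OC[C@H:3]1[C@H:8]2O[C@:2](Br)([CH:6]=[CH:4]2)[O:1]1`.

What happens to the bonds? Two new ones form in the same step, C8-C3 and C2-O1, and they bridge the furan ring across C2 and C8. In the product, C4-C6 rises to a double bond, while C8-C4, C6-C2 and C3-O1 each drop to a single bond.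

And what has been changed? Only the group on the methylene carbon joined to C3: a fluorine in one member, a methoxycarbonyloxy group in the other. That methylene carbon stands next to an atom taking on a new bond, and the group on it lies outside the reacting atoms. Two questions are open for you. What does the swap do to the barrier? What does it do to the new bonds?

The setting, unless another is named: electronic energy, ωB97M-V/def2-TZVP//B3LYP-D3(BJ)/def2-SVP, the gas phase, with a barrier measured from the separated molecules. As for the barrier, from the fluoro member to the methoxycarbonyloxy member the barrier in electronic energy above the separated molecules at ωB97M-V/def2-TZVP//B3LYP-D3(BJ)/def2-SVP in the gas phase goes up by 1.2 kcal/mol, from 20.7 kcal/mol to 21.9 kcal/mol.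

Now the transition states. In both members the reacting atoms form a ring of six atoms, and the shape is exo. By bond order is meant the Wiberg bond order in the IAO basis, at B3LYP-D3(BJ)/def2-SVP. Take C8-C3, the bond at C3, and ask how it stands against C2-O1 in each member. C8-C3 is further along than C2-O1 at the transition state of the fluoro member. Now the other member: at the transition state of the methoxycarbonyloxy member, C2-O1 is less advanced than C8-C3. Side by side, the two members are about the same in the C8-C3 distance, the C2-O1 distance, the mean share of their change in bond order that the two forming bonds have made and the synchronicity, all at the transition state.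

Where on the path does the saddle point lie? The transition state is central in both members. And where does the step end? The reaction energy in electronic energy between the separate, relaxed molecules of the two sides at ωB97M-V/def2-TZVP//B3LYP-D3(BJ)/def2-SVP in the gas phase for the fluoro member, -3.5 kcal/mol, and that for the methoxycarbonyloxy member, -2.8 kcal/mol, are about the same. For the same two barriers at the geometry's own level, the barrier in electronic energy above the separated molecules at B3LYP-D3(BJ)/def2-SVP in the gas phase for the fluoro member, 18.5 kcal/mol, is lower than that for the methoxycarbonyloxy member, 20.2 kcal/mol.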